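`CC(=O)c1ccc([C:4](=[O:9])[CH:1]=[C:2]=[O:10])cc1.[CH2:3]=[O:6]>>CC(=O)c1ccc([C:4]2=[CH:1][C:2](=[O:10])[O:6][CH2:3][O:9]2)cc1`

`FC(F)(F)[C:4]([CH:1]=[C:2]=[O:10])=[O:9].[CH2:3]=[O:6]>>FC(F)(F)[C:4]1=[CH:1][C:2](=[O:10])[O:6][CH2:3][O:9]1`

The pair shown is made of two reactions of a single class: from left to right as drawn, a [4+2] cycloaddition of an alpha-oxoketene with a carbonyl compound to a 1,3-dioxin-4-one each time.

A single group changes between the two structures, the one on C4: a 4-acetylphenyl group in the 4-acetylphenyl member, a trifluoromethyl group in the trifluoromethyl member. On the left-hand side of each member stand two molecules, an alpha-oxoketene and formaldehyde. The alpha-oxoketene is an open chain: O9 is double-bonded to C4, C4 is single-bonded to C1, which bears one hydrogen, and C1 is double-bonded to C2, which ends in O10. Formaldehyde is C3 double-bonded to O6. On the right-hand side of each member stands one molecule, with a six-membered ring that holds two oxygen atoms. Going round it from C4, the atoms run C1, C2, O6, C3, O9 and back to C4. Two bonds form in both members: O9-C3 and C2-O6. C4-C1 rises to a double bond, while O9-C4, C1-C2 and C3-O6 each drop to a single bond. The changed group sits directly on C4, one of the atoms whose bonds change, on both sides of each reaction. In the 4-acetylphenyl member, C4 is bonded to a benzene ring, and the acetyl group sits para to C4 on that ring, further off. In the trifluoromethyl member, C4 is bonded to the group's carbon, which holds three fluorine atoms.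

Lower means further towards the negative; at 1.0 kcal/mol or less apart, two reaction energies are too close to call; neither the kind of energy nor the medium changes: each number is an electronic reaction energy in the gas phase; right-hand side less left-hand side, taken between the separate, relaxed molecules of the two sides: that is either member's reaction energy; structures are not part of the comparison: reactants and products are those optimised at B3LYP-D3(BJ)/def2-SVP for both levels.

At B3LYP/def2-SVP the reaction energy of the 4-acetylphenyl member is -32.7 kcal/mol and that of the trifluoromethyl member -31.4 kcal/mol; the two differ by 1.3 kcal/mol, with the 4-acetylphenyl member the lower.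

For the reaction energy at B3LYP-D3(BJ)/def2-SVP the calculation returns -36.7 kcal/mol for the 4-acetylphenyl member and -35.2 kcal/mol for the trifluoromethyl member; the difference comes to 1.5 kcal/mol, and the lower value belongs to the 4-acetylphenyl member.

The trifluoromethyl member's reaction energy less the 4-acetylphenyl member's equals the energy of an exchange on paper, in which the trifluoromethyl member's reaction runs forwards and the 4-acetylphenyl member's backwards.

Between B3LYP/def2-SVP and B3LYP-D3(BJ)/def2-SVP the shifts in reaction energy are -4.0 kcal/mol for the 4-acetylphenyl member, -3.8 kcal/mol for the trifluoromethyl member; with its sign, the difference is +1.3 kcal/mol before and +1.5 kcal/mol after the change, 0.2 kcal/mol apart.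

In this class, where 824 pairs of 468 reactions are counted, one reaction energy shifts by 5.6 kcal/mol and a pair's difference by 0.5 kcal/mol (median sizes); in eight pairs out of ten the difference changes by 1.1 kcal/mol at most; a lower member is named at B3LYP/def2-SVP in 568 pairs; at B3LYP-D3(BJ)/def2-SVP that member stays lower in 499, gives way in 1, and the call is too close in 68; that count includes this pair.

In the case of one more pair from this class, carry the difference at B3LYP/def2-SVP over unchanged; eight times out of ten the difference at B3LYP-D3(BJ)/def2-SVP lies within 1.1 kcal/mol of that; in 499 of the 568 ranked pairs the lower member stays the same; single reaction energies are shifted at least twice as much, 5.6 kcal/mol against 0.5 kcal/mol in the median; the accuracy of either level is not what these counts test.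

This pair: a change of 0.2 kcal/mol in the difference, within the 1.1 kcal/mol that covers eight pairs in ten; the ranking is the same both times: the 4-acetylphenyl member lies lower at B3LYP/def2-SVP and at B3LYP-D3(BJ)/def2-SVP.

How often such an estimate holds was counted on some computed cases of the class; for further cases it may hold less often.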